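Let us begin with the frontier orbitals of the two molecules on the board, and for that we give them names: partner A is `[CH:1]#[C:7]Cc1ccc(C)cc1`, which bears C1 and C7, and partner B is `C[S:8][OH:9]`, which bears H9, S8 and O9. Partner A brings the HOMO of partner A at -6.5 eV at B3LYP-D3(BJ)/def2-SVP and the LUMO of partner A at -0.3 eV at B3LYP-D3(BJ)/def2-SVP. Partner B brings the HOMO of partner B at -6.1 eV at B3LYP-D3(BJ)/def2-SVP and the LUMO of partner B at -0.1 eV at B3LYP-D3(BJ)/def2-SVP. Which pairing of a filled orbital with an empty one lies closer in energy? The gap from the HOMO of partner A to the LUMO of partner B at B3LYP-D3(BJ)/def2-SVP, 6.4 eV, is larger than the gap from the HOMO of partner B to the LUMO of partner A at B3LYP-D3(BJ)/def2-SVP, 5.8 eV.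

Now we draw the whole step: `Cc1ccc(C[C:7]#[CH:1])cc1.C[S:8][OH:9]>>Cc1ccc(C/[CH:7]=[CH:1]/[S@@:8](C)=[O:9])cc1`. As drawn, from left to right, this step is a syn addition of a sulfenic acid to an alkyne over five centres, giving the vinyl sulfoxide.

Let us read the drawing atom by atom. C1 is the terminal carbon and carries one hydrogen. C7 is its neighbour and carries the methylene group that links to the methyl-substituted benzene ring. S8 carries a methyl group and O9, and O9 carries H9. On the right-hand side the former H9 sits on C7, and S8 is bonded to C1. C7-H9 forms, C1-S8 forms and O9-H9 breaks, while C7-C1 is drawn triple on the left and double on the right, and S8-O9 single on the left and double on the right.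

Does anything stop between the two ends? The path runs in one stage. How long are the three reacting bonds at the saddle point? The optimised structure has lengths of 1.44 Å for C7-H9 and 2.36 Å for C1-S8 and 1.17 Å for O9-H9 at the transition state.

For the next question we need a definition: by bond order is meant the Wiberg bond order in the IAO basis, by charge the IAO charge, at B3LYP-D3(BJ)/def2-SVP. How far has each bond come? C7-H9 stands at 38% of its change in bond order at the transition state, and C1-S8 stands at 46% of its change in bond order. For the bond that breaks, O9-H9 stands at 39% of its change in bond order. The carbon-carbon link shows C7-C1 with a bond order of 2.35.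

How do the two bonds to H9 relate along the path? Along the path O9-H9 and C7-H9 change together, and O9-H9 and C7-H9 are about equally far along at the transition state. Where does the saddle point lie between the two ends? On average the three forming and breaking bonds stand at 41% of their change in bond order at the transition state, and the transition state is central.

Now we turn to the energies. The setting, unless another is named: electronic energy with zero-point energy, ωB97X-D/def2-SVP//B3LYP-D3(BJ)/def2-SVP, the gas phase; a barrier is measured from the complex of the two partners. How high is the climb? The calculation gives a barrier in electronic energy with zero-point energy above the complex of the two partners at ωB97X-D/def2-SVP//B3LYP-D3(BJ)/def2-SVP in the gas phase that comes to 21.3 kcal/mol. Where does the step end? For the whole step we write down a reaction energy in electronic energy with zero-point energy between the minima at the two ends of the path at ωB97X-D/def2-SVP//B3LYP-D3(BJ)/def2-SVP in the gas phase that comes to -14.1 kcal/mol. Oxidised sulfur needs a larger basis than def2-SVP. For steps of this kind the more reliable ωB97M-V/def2-TZVP puts the reaction energy about 8 kcal/mol lower than ωB97X-D/def2-SVP does, which would make it about -22 kcal/mol with zero-point energy for this step.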